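The forecaster could see the two drawn structures, the four bonds that change, and the level and medium of the calculation; no energy, length or bond order was available to it. The reactant is `C/[CH:1]=[C:9](\O)[NH:4][C:8](=O)O` and the product is `[H]/[N:4]=[C:9](\O)[CH:1](C)[C:8](=O)O`. In the reactant the carboxyl carbon C8 is bonded to N4, and N4 is bonded to C9, which bears a hydroxyl group and a double bond to C1. C1 carries a methyl group. In the product C8 is bonded to C1. Between the two pictures C8-C1 forms and N4-C8 breaks, while C9-C1 drops to a single bond and N4-C9 rises to a double bond. The reacting atoms C1, C9, N4 and C8 make up a ring of four atoms at the transition state.

The forecaster reasoned that a shift within a ring of four atoms should be electronically unfavourable, because the orbitals involved could not all overlap well in so small a ring. It reasoned that the hydroxyl group on C9 would make C1 more nucleophilic toward C8, and that such help would lower the barrier only slightly. The forecaster thought that the bond from N4 to C8 would be strong in the reactant, so that its rupture should be costly. The forecaster expected a barrier on the scale that goes with shifts of this kind. The forecaster pictured bond making and bond breaking as fairly symmetric, with the migrating carbon expected to stand roughly equidistant from N4 and C1. Both distances were expected to be stretched beyond ordinary single bonds, and the transition state was expected to be central.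

The geometry comes next. The saddle point shows C8-C1 at 1.98 Å and N4-C8 at 1.63 Å at the transition state. The two distances are less nearly equal than the forecaster expected, with C8 standing closer to N4 than to C1. A word on terms: by bond order is meant the Wiberg bond order in the IAO basis, by charge the IAO charge, at B3LYP-D3(BJ)/def2-SVP on the data set's geometries. For the two bonds that form and break, the calculation gives a C8-C1 bond order of 0.47 at the transition state and an N4-C8 bond order of 0.68. For the two bonds of the C1, C9, N4 unit it gives an N4-C9 bond order of 1.47 and a C9-C1 bond order of 1.18. On how far each has changed: C8-C1 stands at 50% of its change in bond order, and N4-C8 stands at 37% of its change in bond order. In the mean, on average the two forming and breaking bonds stand at 43% of their change in bond order. The calculation also gives a synchronicity of 0.85 at the transition state. The charges it assigns are C8 with a charge of 0.55 e at the transition state, N4 with a charge of -0.36 e and C1 with a charge of -0.30 e.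

The remaining question is how high the saddle point stands. On the convention: unless something else is named, an energy here is an electronic energy at B3LYP-D3/TZVP in the gas phase, and a barrier is counted from the reactant as the data set optimised it on its own. The energies are the RGD1 data set's own, at B3LYP-D3/TZVP; the set assigned the saddle point to this reaction with a trained classifier and reports no path followed from it at a DFT level; bond orders and charges are ours, at B3LYP-D3(BJ)/def2-SVP on the data set's geometries. The calculation gives a barrier of 62.3 kcal/mol in electronic energy at B3LYP-D3/TZVP in the gas phase (above the reactant as the data set optimised it on its own). For the two sides it gives a reaction energy of -2.0 kcal/mol in electronic energy at B3LYP-D3/TZVP in the gas phase (between the molecules of the two sides, each as the data set optimised it on its own). For the back reaction it gives a reverse barrier in electronic energy at B3LYP-D3/TZVP in the gas phase (above the product as the data set optimised it on its own) that comes to 64.2 kcal/mol.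

The verdicts are taken item by item. On the barrier: the blind forecast of 48.0 kcal/mol for the barrier in electronic energy at B3LYP-D3/TZVP in the gas phase (above the reactant as the data set optimised it on its own) came out 14.3 kcal/mol too low. On the forming bond: the blind forecast of 2.15 Å for C8-C1 at the transition state came out 0.17 Å too long. On the breaking bond: the forecast of 1.95 Å for N4-C8 came out 0.32 Å too long. On the position of the transition state: the blind forecast that the transition state would be central holds: the saddle point is central.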